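The bonds to be made and broken are read from the labelled reaction `Clc1ccccc1[C@@H:4]1[CH:9]=[CH:3][CH2:8][CH:1]=[CH:6]1>>Clc1ccccc1-[c:4]1[cH:9][cH:3][cH:8][cH:1][cH:6]1.[H][H]`: H4-H8 forms, while H4-C4 and C8-H8 break. As drawn, from left to right, this step is a loss of dihydrogen from a cyclohexa-1,4-diene to an arene. The reactant is a six-membered carbon ring, with the atoms C4, C9, C3, C8, C1 and C6 in ring order and with C9-C3 and C1-C6 drawn as its two double bonds. C4 and C8 are the two ring atoms outside these double bonds, and each is flanked by both of them. C4 bears H4 and a chlorophenyl ring, whose chlorine stands on the carbon next to the one bound to C4. C8 bears H8 and a second hydrogen. The product side holds two separate molecules. One is dihydrogen, made up of H4 and H8 alone. The other is a biaryl, in which the ring of C4 to C6 is drawn as an arene ring and joined by a single bond to the chlorophenyl ring. In that arene ring, C4 carries the chlorophenyl ring and no hydrogen, while C8 carries one hydrogen. C4-C9, C4-C6, C3-C8 and C8-C1, all drawn single in the reactant, gain double-bond character. The geometries come from B3LYP-D3(BJ)/def2-SVP and stay the same at both levels; the energies are electronic, in the gas phase; by reaction energy is meant the difference between the separate, relaxed molecules of the two sides. From B3LYP/def2-SVP to B3LYP-D3(BJ)/def2-SVP this step's reaction energy goes from -5.0 kcal/mol to -3.3 kcal/mol: a shift of +1.7 kcal/mol. For this class (117 counted steps), the median shift is +1.3 kcal/mol, with eight of ten between +1.2 kcal/mol and +1.9 kcal/mol; this step is among those counted and lies inside that span. Given a further step of the class, the estimate of the reaction energy at B3LYP-D3(BJ)/def2-SVP is the value at B3LYP/def2-SVP plus 1.3 kcal/mol, usually to within 0.6 kcal/mol, that span's farthest reach from its median; the margin is on the shift between the two levels alone, not on how accurate either level is. Applied to this step, the rule turns -5.0 kcal/mol into -3.7 kcal/mol (plus 1.3 kcal/mol); at B3LYP-D3(BJ)/def2-SVP the calculation gives -3.3 kcal/mol, 0.4 kcal/mol away, inside the margin.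

How often such an estimate holds was counted on some computed cases of the class; for further cases it may hold less often.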